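What becomes of the bonds in the step `FC(F)(F)[C:4]#[N+:8][S-:9].CCN(C)[C:1]#[N:5]>>CCN(C)[c:1]1[s:9][n:8][c:4](C(F)(F)F)[n:5]1`, and what is its reaction energy?

On the left stands `FC(F)(F)[C:4]#[N+:8][S-:9]`, in which C4 carries a trifluoromethyl group and a triple bond to N8. The formal charges of this molecule sit on the atoms beyond C4: positive on N8, negative on the terminal sulfur S9. Its partner is `CCN(C)[C:1]#[N:5]`, in which C1 carries a nitrogen substituted with one ethyl and one methyl group, and N5 is the terminal nitrogen of the triple bond C1-N5. The step drawn here, read from left to right, is a 1,3-dipolar cycloaddition of a nitrile sulfide to a cyano group.

The reacting atoms are C4 and S9, the two ends of the three-atom chain of the nitrile sulfide, and N5 and C1 of the cyano group. The right side holds one molecule, `CCN(C)[c:1]1[n:5][c:4](C(F)(F)F)[n:8][s:9]1`. Two bonds form: C4-N5 joins the carbon of the nitrile sulfide to the cyano nitrogen, and S9-C1 joins the sulfur to the cyano carbon. The new five-membered ring consists of C1, S9, N8, C4 and N5. C4-N8 and N5-C1 are triple bonds on the left, and on the right neither is triple, with both standing in the ring. The product is drawn with no formal charge on any atom.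

Throughout this class two molecules become one; both reaction energies are differences between the separate, relaxed molecules of the two sides, product side less reactant side; geometries, harmonic frequencies and energies are all computed at B3LYP-D3(BJ)/def2-SVP in the gas phase; free energies are for ideal gases at 298.15 K, each species at 1 atm. This step's reaction energy is -70.3 kcal/mol in electronic energy and -52.3 kcal/mol in free energy: a correction of +18.0 kcal/mol. +15.4 kcal/mol is the entropy term by itself: two freely moving molecules have become one, which trades translation and rotation for vibration; the remaining +2.6 kcal/mol of the correction comes from zero-point energy and thermal enthalpy. Over 22,021 computed steps of every class in which two molecules become one (up to 28 non-hydrogen atoms), the corrections centre on a median of +18.1 kcal/mol, with four in five between +16.1 kcal/mol and +19.7 kcal/mol; for a similar step of a class not counted here: add 18.1 kcal/mol to its electronic reaction energy; margin 2.0 kcal/mol. That margin comes from the classes counted, most of them cycloadditions, and does not hold for every class: many steps that join two molecules add only about 15 kcal/mol. Narrowed to this class (61 counted steps) the median correction is +17.4 kcal/mol and four in five fall between +16.4 kcal/mol and +18.3 kcal/mol; this step lies inside that range. The reaction energy in free energy of a further step of this class is estimated by its electronic reaction energy plus 17.4 kcal/mol, the margin being 1.0 kcal/mol, that range's farthest reach from its median; it is the correction's spread that the margin measures: how accurate the reaction energy is at this level is another matter. This step by the coarser rule: -52.2 kcal/mol, against -52.3 kcal/mol from the calculation, a gap of 0.1 kcal/mol, inside that rule's margin of 2.0 kcal/mol. The class's rule on this step: -70.3 kcal/mol plus 17.4 kcal/mol gives -52.9 kcal/mol, 0.6 kcal/mol from the computed -52.3 kcal/mol, inside the class's margin of 1.0 kcal/mol; the nearer estimate is the coarser one.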